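Which bonds have to change in `C(CC)(n1c(nc2[n:7]cc(C#C)nc21)OC)CC.[CH3:9][Br:4]>>C(c1c[n+:7]([CH3:9])c2nc(OC)n(c2n1)C(CC)CC)#C.[Br-:4]`? N7-C9 has to form and C9-Br4 has to break. C9 is the methyl carbon of the bromomethane and N7 is a ring nitrogen of the substrate. In the product N7 carries a formal positive charge, and Br4 stands alone as bromide.

The drawing shows a substitution of halide by the ring nitrogen of a pyridine-type ring.

What has to be known before anyone can quote a barrier for this step? How high does the saddle point lie, in which kind of energy, and above what? A bare figure answers none of these until its terms are named. For the first number, gas-phase electronic energy is meant, measured from the isolated molecules, where nothing else is named. Both geometries and energies were obtained with the neural network potential OrbMol v2. In the calculation, this step carries a 28.6 kcal/mol barrier above the separated molecules, in electronic energy. The barrier is that of a single initial conformer.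

Can that figure be taken as the barrier, with nothing further asked? The kind of energy is the first thing to question. Free energy is the next kind on hand, and its low modes need a word. In the treatment after Grimme, each vibration's entropy lies between that of a harmonic oscillator and that of a free rotor, the softer the vibration the closer to the rotor, while zero-point energy and enthalpy stay harmonic. What does this change of kind do to the number? On the scale of free energy (1 atm, 298 K, low modes after Grimme), the barrier counted from the separate molecules lies 11.6 kcal/mol higher than in electronic energy. The step as drawn then carries a 40.2 kcal/mol barrier above the separate molecules, in free energy.

The zero of the count needs questioning too. Does it lie with the substrate and the bromomethane apart, or with the pair that they form? The second choice gives a 33.8 kcal/mol barrier above the two partners' complex, in electronic energy. The electronic barrier is 5.2 kcal/mol higher from the partners' complex than from the separated molecules. In free energy, the second choice gives a 35.2 kcal/mol barrier above the partners' complex, in free energy. The potential stands in for ωB97M-V with def2-TZVPD.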